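What is the barrier of the step below, and how many numbers can its one saddle point carry?

The step as drawn runs `FC(F)(F)/[CH:9]=[CH:1]/[CH:2]=[CH2:3].O=[N+]([O-])/[CH:5]=[CH:6]/C(F)(F)F>>O=[N+]([O-])[C@H:5]1[CH2:3][CH:2]=[CH:1][C@@H:9](C(F)(F)F)[C@@H:6]1C(F)(F)F`. In the diene `[CH2:3]=[CH:2]/[CH:1]=[CH:9]/C(F)(F)F`, C9 carries a trifluoromethyl group, C3 at the other end is a methylene end, and C1 and C2 are the two inner carbons, each with one hydrogen. In the partner `O=[N+]([O-])/[CH:5]=[CH:6]/C(F)(F)F`, C5 carries the nitro group and C6 a second trifluoromethyl group. The new bonds are C3-C5 and C9-C6, so a ring of six atoms closes. C5-C6 drops to a single bond, C1-C9 and C3-C2 drop to single bonds, and C2-C1 rises to a double bond. The step drawn here, read from left to right, is a Diels-Alder reaction. The transition state in question is endo, with the nitro group as the reference group.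

How high is the barrier? From which starting point is it counted? How does it respond to a change of level, and to a surrounding continuum?

Unless something else is named, barriers are counted from the separated molecules and given in electronic energy, in the gas phase, at ωB97M-V/def2-TZVP//B3LYP-D3(BJ)/def2-SVP. The calculation gives a 15.9 kcal/mol barrier at ωB97M-V/def2-TZVP//B3LYP-D3(BJ)/def2-SVP in the gas phase, in electronic energy, above the separated molecules.

The two molecules can also form a complex, and that minimum is a second starting point. Counted from there, the step has a 19.3 kcal/mol barrier at ωB97M-V/def2-TZVP//B3LYP-D3(BJ)/def2-SVP in the gas phase, in electronic energy, above the complex of the two partners. How far apart do the two zeros lie at the level used for the geometries? Counted from the complex of the two partners the barrier in electronic energy at B3LYP-D3(BJ)/def2-SVP in the gas phase is 6.7 kcal/mol higher than counted from the separated molecules. The depth of the complex is no sharp number here: in a double-zeta basis close partners borrow each other's basis functions, and that lowers both the complex and the transition state by a few kcal/mol against the separated molecules.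

Now the level of theory. The geometries stay fixed, and only the energy evaluation changes. One set of structures, the saddle point and the minima on both sides as optimised at B3LYP-D3(BJ)/def2-SVP, gives a barrier in electronic energy above the separated molecules in the gas phase of 7.4 kcal/mol at B3LYP-D3(BJ)/def2-SVP, 6.8 kcal/mol at B3LYP-D3(BJ)/6-31G(d), 6.0 kcal/mol at PBE0-D3(BJ)/def2-SVP, 12.5 kcal/mol at PBE0-D3(BJ)/def2-TZVP and 15.9 kcal/mol at ωB97M-V/def2-TZVP. Each value can also be read as a shift. First the functional stays and the basis set changes. With B3LYP-D3(BJ)/def2-SVP as the reference, B3LYP-D3(BJ)/6-31G(d)//B3LYP-D3(BJ)/def2-SVP moves the barrier, counted from the separated molecules, by no more than 0.6 kcal/mol, in electronic energy in the gas phase: the two values count as about the same. Then the functional changes and the basis set stays. With B3LYP-D3(BJ)/def2-SVP as the reference, PBE0-D3(BJ)/def2-SVP//B3LYP-D3(BJ)/def2-SVP gives a barrier, counted from the separated molecules, that is 1.4 kcal/mol lower, in electronic energy in the gas phase. Finally, that second functional is paired with the other basis set. With B3LYP-D3(BJ)/def2-SVP as the reference, PBE0-D3(BJ)/def2-TZVP//B3LYP-D3(BJ)/def2-SVP gives a barrier, counted from the separated molecules, that is 5.1 kcal/mol higher, in electronic energy in the gas phase.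

What does a surrounding continuum do to the barrier? Two solvents are at hand, each with two models. Going from the gas phase to a conductor-like polarizable continuum model of acetonitrile at B3LYP-D3(BJ)/def2-SVP, in electronic energy, moves the barrier, counted from the separated molecules, by 0.6 kcal/mol: the two values count as about the same, and going from the gas phase to the SMD (solvation model based on density) continuum model of acetonitrile at B3LYP-D3(BJ)/def2-SVP, in electronic energy, moves the barrier, counted from the separated molecules, by 0.0 kcal/mol: the two values count as about the same. Then comes the other solvent. Going from the gas phase to a conductor-like polarizable continuum model of toluene at B3LYP-D3(BJ)/def2-SVP, in electronic energy, moves the barrier, counted from the separated molecules, by 0.4 kcal/mol: the two values count as about the same, and going from the gas phase to the SMD (solvation model based on density) continuum model of toluene at B3LYP-D3(BJ)/def2-SVP, in electronic energy, moves the barrier, counted from the separated molecules, by 0.6 kcal/mol: the two values count as about the same.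

Where does the step lead? The path ends at `O=[N+]([O-])[C@H:5]1[CH2:3][CH:2]=[CH:1][C@@H:9](C(F)(F)F)[C@@H:6]1C(F)(F)F`, whose ring of six atoms keeps one double bond, C2-C1, and whose C5, C6 and C9 are stereocentres as drawn. The calculation finds a reaction energy of -46.4 kcal/mol at B3LYP-D3(BJ)/def2-SVP in the gas phase, in electronic energy, between the minima at the two ends of the path. The step has a reaction energy of -48.8 kcal/mol at ωB97M-V/def2-TZVP//B3LYP-D3(BJ)/def2-SVP in the gas phase, in electronic energy, between the minima at the two ends of the path.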